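In `O=[C:5]=[C:3](F)F.COc1ccccc1C[C:2]#[CH:1]>>COc1ccccc1C[C:2]1=[CH:1][C:3](F)(F)[C:5]1=O`, which bonds change, and which of them moves first?

Two bonds have to form, C3-C1 and C5-C2. Nothing is cut outright: C3-C5 drops to a single bond, and C2-C1 goes from a triple bond to a double bond. The ring in the product has four atoms. As drawn, from left to right, this step is a [2+2] cycloaddition of a ketene with an alkyne to a cyclobutenone. Partner A is `O=[C:5]=[C:3](F)F`, which bears C3 and C5, and partner B is `[CH:1]#[C:2]Cc1ccccc1OC`, which bears C1 and C2.

Look next at what sits on the reacting carbons. C3 carries two fluorines, and C5 carries the carbonyl oxygen. C1 carries one hydrogen, and C2 carries a methylene group that links to a benzene ring with a methoxy group on the neighbouring ring carbon.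

Two terms need fixing for what comes: by bond order is meant the Wiberg bond order in the IAO basis, by charge the IAO charge, at B3LYP-D3(BJ)/def2-SVP. Now the open questions. Do C3-C1 and C5-C2 grow in step, or does one run ahead? Which partner gives up electrons? What does the bending cost each partner, and how high is the climb?

Start at the saddle point, where the optimised structure has lengths of 2.72 Å for C3-C1 and 1.88 Å for C5-C2 at the transition state. The path ends with C3-C1 at 1.51 Å at the product end of the path and C5-C2 at 1.50 Å. Which of the two new bonds has come further? The bond order of C3-C1 at the transition state, 0.11, is smaller than that of C5-C2, 0.39. C3-C1 has covered 11% of the way to its product bond order at the transition state, while C5-C2 has covered 38% of the way to its product bond order. And the two drawn multiple bonds? The saddle point has a C3-C5 bond order of 1.44 and a C2-C1 bond order of 2.40. Along the path C5-C2 changes before C3-C1, and the path runs in two stages through a single transition state, with no minimum between them.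

Where does the saddle point lie between the two ends? This is an early transition state, and on average the two forming bonds stand at 25% of their change in bond order at the transition state. What moves in the mode that crosses it? The structure has a single imaginary frequency of 288i cm-1, and C5-C2 makes up 99% of the stretching of the two forming bonds in the imaginary mode.

Which partner gives the electrons? Partner B has given up 0.24 e of charge at the transition state, and partner A has taken up 0.24 e of charge at the transition state.

The energies come in now. What follows is electronic energy at ωB97M-V/def2-TZVP on geometries from B3LYP-D3(BJ)/def2-SVP in the gas phase, with each barrier counted from the complex of the two partners, wherever nothing else is named. How high is the climb? The calculation gives a barrier of 11.1 kcal/mol in electronic energy above the complex of the two partners at ωB97M-V/def2-TZVP//B3LYP-D3(BJ)/def2-SVP in the gas phase. What does the bending cost? The electronic distortion energy of partner B at B3LYP-D3(BJ)/def2-SVP in the gas phase, 4.1 kcal/mol, is smaller than that of partner A, 17.3 kcal/mol. The contact of the bent partners comes to an electronic interaction energy of -22.1 kcal/mol between the two distorted partners at the transition state at B3LYP-D3(BJ)/def2-SVP in the gas phase. Where does the step end? It ends at the cyclobutenone, with a reaction energy of -69.5 kcal/mol in electronic energy between the minima at the two ends of the path at ωB97M-V/def2-TZVP//B3LYP-D3(BJ)/def2-SVP in the gas phase.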